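`N#CC[N:1]=[N+:7]=[N-:3].COC(=O)C[C:9]#[C:8]C`

Right, the structures. The azide carries a cyanomethyl group on N1, so one methylene separates N1 from the cyano group. N7 is the central nitrogen and N3 the terminal one, and neither bears a substituent. The alkyne has two different ends. C8 bears a methyl group. C9 bears a methylene, and that methylene is attached to a methyl ester group. Here is the reaction as drawn: `N#CC[N:1]=[N+:7]=[N-:3].COC(=O)C[C:9]#[C:8]C>>COC(=O)C[c:9]1[n:1](CC#N)[n:7][n:3][c:8]1C`.

N1-C9 forms. N3-C8 forms. The product carries a five-membered ring. The cyanomethyl group stays on N1, the ester arm stays on C9, and the methyl group stays on C8.

The step drawn here, read from left to right, is a 1,3-dipolar cycloaddition of an azide to an alkyne.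

Two questions stand open. How high is the saddle point of this step? And how many different numbers can rightly be called its barrier? I begin with the bare energy. What follows is electronic energy at ωB97M-V/def2-TZVP on geometries from B3LYP-D3(BJ)/def2-SVP in the gas phase, with each barrier counted from the complex of the two partners, wherever nothing else is named. On that footing I write down a 25.0 kcal/mol barrier above the complex of the two partners, in electronic energy at ωB97M-V/def2-TZVP//B3LYP-D3(BJ)/def2-SVP in the gas phase.

Zero-point energy is my next term. I note a 25.1 kcal/mol barrier above the complex of the two partners, in electronic energy with zero-point energy at ωB97M-V/def2-TZVP//B3LYP-D3(BJ)/def2-SVP in the gas phase. At B3LYP-D3(BJ)/def2-SVP in the gas phase, electronic energy with zero-point energy in place of electronic energy moves the barrier, counted from the complex of the two partners, by 0.1 kcal/mol: the two values count as about the same.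

Next, my notes hold a 24.1 kcal/mol barrier above the complex of the two partners, in enthalpy at ωB97M-V/def2-TZVP//B3LYP-D3(BJ)/def2-SVP in the gas phase. At B3LYP-D3(BJ)/def2-SVP in the gas phase, enthalpy in place of electronic energy moves the barrier, counted from the complex of the two partners, by 0.9 kcal/mol: the two values count as about the same.

The activation quantity I turn to now is the difference in thermodynamic potential, at constant temperature and pressure, between the saddle point and the state it is counted from, and it is the quantity that enters the rate. Here I find a 26.4 kcal/mol barrier above the complex of the two partners, in free energy (harmonic, 1 atm) at ωB97M-V/def2-TZVP//B3LYP-D3(BJ)/def2-SVP in the gas phase. At B3LYP-D3(BJ)/def2-SVP in the gas phase, free energy (harmonic, 1 atm) in place of electronic energy raises the barrier, counted from the complex of the two partners, by 1.4 kcal/mol.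

The low modes are my next concern. Their treatment gives a 26.0 kcal/mol barrier above the complex of the two partners, in free energy (low modes after Grimme, 1 atm) at ωB97M-V/def2-TZVP//B3LYP-D3(BJ)/def2-SVP in the gas phase.

The standard state is the last switch. I read a 26.4 kcal/mol barrier above the complex of the two partners, in free energy (harmonic, 1 M) at ωB97M-V/def2-TZVP//B3LYP-D3(BJ)/def2-SVP in the gas phase, and a 26.0 kcal/mol barrier above the complex of the two partners, in free energy (low modes after Grimme, 1 M) at ωB97M-V/def2-TZVP//B3LYP-D3(BJ)/def2-SVP in the gas phase.

Where does the step lead? The path ends with a reaction energy that comes to -68.5 kcal/mol between the minima at the two ends of the path, in electronic energy at ωB97M-V/def2-TZVP//B3LYP-D3(BJ)/def2-SVP in the gas phase. The step shows a reaction energy that comes to -66.8 kcal/mol between the minima at the two ends of the path, in electronic energy at B3LYP-D3(BJ)/def2-SVP in the gas phase.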